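`CC(C)(C)[N+:9](=[CH2:2])[O-:8].Br[C:7]#[CH:6]`

Two bonds have to be made, C2-C7 and O8-C6, and nothing drawn is cut outright. To keep the names straight, partner A is `[CH2:2]=[N+:9]([O-:8])C(C)(C)C`, which bears C2, O8 and N9, and partner B is `[CH:6]#[C:7]Br`, which bears C6 and C7. The labelled equation is `CC(C)(C)[N+:9](=[CH2:2])[O-:8].Br[C:7]#[CH:6]>>CC(C)(C)[N:9]1[CH2:2][C:7](Br)=[CH:6][O:8]1`.

What can be read from the drawing alone? C2 is a methylene carbon, drawn with a double bond to N9. N9 carries a formal positive charge and the tert-butyl group, and O8 carries the formal negative charge. On the other molecule, C7 bears the bromine and C6 bears a hydrogen. In the drawn product C2-N9 drops to a single bond, and the triple bond between the two alkyne carbons is drawn as a double bond. The product ring has five members.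

What has to be known next is the geometry at the top of the path. How close have the two pairs of atoms come there? The optimised saddle point shows lengths of 2.18 Å for C2-C7 and 2.16 Å for O8-C6 at the transition state. What do these distances have to become? The far end of the path has C2-C7 measuring 1.50 Å at the product end of the path and O8-C6 measuring 1.35 Å.

A distance alone says nothing about bonding, and a word on definitions is needed: charges are IAO charges and bond orders are Wiberg bond orders in the IAO basis, at B3LYP-D3(BJ)/def2-SVP. How much bonding is there across the two gaps? In the calculation, the bond order of C2-C7 at the transition state, 0.33, and that of O8-C6, 0.30, are about the same. Where does that place the saddle point between the two ends? By the same count, the two forming bonds have made 30% of their change in bond order on average at the transition state, and this is an early transition state.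

Does the path pause anywhere between the ends? According to the computed path, the path runs in one stage.

Which molecule hands over electrons on the way up? At the saddle point, partner A has given up 0.10 e of charge at the transition state.

Only now does the height become a fair question, and it needs a convention: unless something else is named, an energy here is an electronic energy at ωB97M-V/def2-TZVP on geometries from B3LYP-D3(BJ)/def2-SVP in the gas phase, and a barrier is counted from the complex of the two partners. How high is the climb? The computed answer is an 18.4 kcal/mol barrier in electronic energy above the complex of the two partners at ωB97M-V/def2-TZVP//B3LYP-D3(BJ)/def2-SVP in the gas phase. And where does the step end? The ring closure finishes with a reaction energy in electronic energy between the minima at the two ends of the path at ωB97M-V/def2-TZVP//B3LYP-D3(BJ)/def2-SVP in the gas phase that comes to -47.9 kcal/mol.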